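`C[CH:2](C)[CH2:6][C:7](=O)C=O`

What has to be made and broken at C7-H2, C2-H2 and C6-C7 in `C[CH:2](C)[CH2:6][C:7](=O)C=O>>C[C:2](C)=[CH2:6].O=C[CH:7]=O`? The class of this step gathers steps that start from one molecule, drawn from two public data sets and recomputed alike, in each of which, as here, a carbon-hydrogen bond forms, a carbon-carbon bond breaks, a carbon-hydrogen bond breaks and a carbon-carbon single bond becomes a double bond. Membership goes by the changing bonds and by which of them share an atom, not by what else the molecule bears; the largest member has 10 non-hydrogen atoms.

What does the reactant hold at these atoms? It is a keto aldehyde. Its ketone carbon, C7, bears the carbonyl oxygen, the aldehyde group and the methylene carbon C6. C6 links C7 to C2, and C2 bears two methyl groups and the hydrogen H2.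

Where does H2 go? C2-H2 breaks and C7-H2 forms, which carries H2 from C2 to C7, two atoms that are both bonded to C6 in the reactant. At the saddle point C2, C6, C7 and H2 stand in a ring of four atoms.

What becomes of the chain? C6-C7 breaks, and one molecule becomes two. C2-C6 rises to a double bond. That alkene is isobutene, in which C2 bears the two methyl groups and C6 is a methylene end. The other product is glyoxal, a dialdehyde, in which C7 is now an aldehyde carbon bearing the former H2.

Electronic energies in the gas phase, barriers from the minimum at the reactant end of the path; both levels on geometries from B3LYP-D3(BJ)/def2-SVP. 65.0 kcal/mol at B3LYP/def2-SVP, 64.2 kcal/mol at B3LYP-D3(BJ)/def2-SVP: this step's barrier moves by -0.8 kcal/mol between the two. Of its class 309 steps are computed alike: for them that move has a median of -0.2 kcal/mol, and eight of ten lie between -0.6 kcal/mol and +0.3 kcal/mol: this step lies under the lower end of that span. A small median move, -0.2 kcal/mol: the allowance is what to mind; take the barrier at B3LYP/def2-SVP of a next step computed alike and add the median of its class; the barrier at B3LYP-D3(BJ)/def2-SVP should lie within 0.5 kcal/mol of that: it held in eight of ten or more of these steps. This step's own barriers, 65.0 kcal/mol at B3LYP/def2-SVP and 64.2 kcal/mol at B3LYP-D3(BJ)/def2-SVP, differ by 0.8 kcal/mol; once the median is added the distance is 0.6 kcal/mol (the sum: 64.8 kcal/mol): outside the allowance. The 309 steps counted include this step.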